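Look at the board with me, class: `Cc1c(N2CC[C@H]([OH:4])C(C)(C)C2)c(F)cc2c(=O)c(C(=O)O)cn(C3CC3)c12.Cn1cc[n+:8]([C:3](C)=O)c1.CC(=O)[O-:9]>>Cc1c(N2CC[C@H]([O:4][C:3](C)=O)C(C)(C)C2)c(F)cc2c(=O)c(C(=O)O)cn(C3CC3)c12.CC(=O)[OH:9].Cn1cc[n:8]c1`. What would strike you at a glance? The forecaster judged the acetyl methylimidazolium to be an extremely good electrophile with a neutral and excellent leaving group. What happens here is an acyl transfer from an acyl imidazolium ion to an alcohol, with a carboxylate taking the proton. The forecaster was given the drawings, the bonds that change, the method and the questions, but no number. In the reactants O4 carries H4 on the ring of the substrate, C3 is the acetyl carbon on N8, and O9 belongs to the acetate. In the products O4 is bonded to C3, the former H4 sits on O9, and N8 carries no acetyl group.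

How high should the barrier be? The forecaster pictured the gas phase, where the reactants should lie as a tightly bound ion pair. That electrostatic hold was expected to raise the barrier. The forecaster argued that charge would have to be neutralized in a tight arrangement. It reasoned that the acetate would have to keep its hold on H4 while the alcohol approached C3. The ring carbon with the two methyl groups, next to the carbinol carbon, was thought to add a penalty. Then the forecaster inferred a figure for the barrier from these opposing points.

And the lengths? The forecaster reasoned that a neutral alcohol would be a poor nucleophile until it had lost much of its proton. It expected O4 to come fairly close to C3 as H4 shifted toward O9. The forecaster argued that acetate would be a much weaker base than an alkoxide, so the proton should be only partly transferred while the new bond formed. It expected H4 to be roughly shared and nearer to O4.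

Now, what does the calculation say? The source of structures and energies is the neural network potential OrbMol v2. The potential mimics ωB97M-V with def2-TZVPD. Each electronic energy carries a correction from a small network taught on similar steps at the potential's target DFT level. The scale is gas-phase electronic energy, from the minimum on the reactant side; at the reactant end the molecules form one complex. The reaction as drawn comes out with an energy change of -31.5 kcal/mol between the minima at either end, the products lying together as one complex. And the climb? The computation finds a 7.8 kcal/mol barrier. The blind guess of 11.0 kcal/mol for the barrier came out 3.2 kcal/mol too high. The barrier counts from a single arrangement and conformer of the partners, and a lower one is not ruled out.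

Turn now to the bonds. The Wiberg bond orders were computed with GFN2-xTB. Begin with C3-N8, the bond to the leaving ring. The reactant shows C3-N8 at 1.45 Å at the start of the path. The saddle point has C3-N8 at 1.51 Å in the transition structure, with a bond order of 0.83 for C3-N8.

What about the acetate side? The computed structure shows an H4-O9 distance of 1.26 Å at the transition state, and you read a bond order of 0.36 for H4-O9. The product shows H4-O9 of length 1.01 Å in the path's last minimum.

Then comes O4-C3, the new bond to the acetyl carbon. The product has O4-C3 of length 1.34 Å in the path's last minimum. The saddle point shows a bond order of 0.38 for O4-C3 in the transition structure and an O4-C3 distance of 1.90 Å in the transition structure. The guess of 1.80 Å for O4-C3 ended up 0.10 Å too short.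

And the proton on the alcohol? The reactant has an O4-H4 distance of 0.99 Å at the path's reactant end. The saddle point shows a bond order of 0.47 for O4-H4 at the saddle and an O4-H4 distance of 1.16 Å in the transition state. The guess of 1.15 Å for O4-H4 was 0.01 Å too short. Electronic energies include no zero-point energy, while a hydrogen moves in this step. A hydrogen bond that is not drawn joins the former H4 to N8 at the end. The path ends with the imidazole off the carbon, and a shallow adduct in between cannot be ruled out at the reference level.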